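Start with what sits where in `C[C:9]1=[C:2](C)[C@H:6](c2ccoc2)[C:3]1=O`. C9 and C2 each carry a methyl group, and these two atoms are joined by a double bond. C6, next to C2, carries one hydrogen and a furan ring. C3, next to both C6 and C9, carries the carbonyl oxygen. The furan is attached through a ring carbon that has no bond to the ring oxygen, and none of the furan's own bonds is among those that change.

Stepping back, the molecule is a ketone built on a four-membered carbon ring, with one carbon-carbon double bond inside the ring and a five-membered furan as its substituent. C6 is the one stereocentre, drawn as a single enantiomer, with C2, C3, the hydrogen and the furan carbon as its four neighbours.

The ring opens at one place: C3-C6 breaks. In the same step, C3-C9 rises to a double bond, C2-C6 rises to a double bond, and C9-C2 drops to a single bond. Nothing is added or lost, and no hydrogen moves, so reactant and product are isomers.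

The product `C[C:9](/[C:2](C)=[CH:6]\c1ccoc1)=[C:3]=O` is an open chain. C3 now sits at one end of it, double-bonded to C9 on one side and to its oxygen on the other. C9 keeps its methyl group, and so does C2. C6 keeps its hydrogen and the furan ring, which now stands at the other end of the chain. C6 is no longer a stereocentre. As drawn, the furan ring and C9 stand on the same side of the double bond between C2 and C6, with the hydrogen on the same side as the methyl group of C2.

45 reactions that we have computed ourselves make up a card of this reaction's class: each, as drawn, an electrocyclic ring opening of a cyclobutenone to a vinylketene, each with a path that joins its two ends; all of them are computed here along the path that forms the new stereogenic double bond in the (Z) form, start from a cyclobutenone with a group at position 4, and have an aryl or hetaryl group as their varied group. Energies are electronic energies at ωB97M-V/def2-TZVP//B3LYP-D3(BJ)/def2-SVP in the gas phase; a barrier counts from the minimum at the reactant end of the path. The card's barriers have a median of 26.0 kcal/mol; eight of ten lie between 21.7 kcal/mol and 32.7 kcal/mol. The card's test on itself: each member is left out in turn and given the median of the others; the mean absolute error is 3.2 kcal/mol, and 42% of the estimates lie within two kcal/mol. This reaction's own estimate, made without it, is 25.9 kcal/mol. The barrier from the calculation itself is 32.2 kcal/mol. Against the card's middle eight tenths this barrier lies inside the span. The estimate missed by 6.3 kcal/mol, too low; that is larger than the card's mean error of 3.2 kcal/mol. At the saddle point, for C3-C6 the card's middle eight tenths run from 2.09 Å to 2.17 Å, the card's estimate is 2.13 Å, the calculated length 2.15 Å. By how far its bonds have changed, this is a late transition state.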